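`C[C:6](=O)[OH:2]` and `N[CH:4]=[CH2:1]` are what the first reaction starts from. The one on the left is acetic acid: a methyl group on the carboxyl carbon C6, which also holds a carbonyl oxygen and the hydroxyl oxygen O2. The one on the right is vinylamine, a two-carbon alkene with an amino group on C4 and a methylene end at C1. `O[CH3:11]` and `CC(=O)[N:8]=[C:7]=N` are what the second reaction starts from. The one on the left is methanol, with one of the three hydrogens on its carbon C11 referred to here as H11. The one on the right is a carbodiimide with an acetyl group on one nitrogen: N8 carries that acetyl group and is double-bonded to the central carbon C7, and C7 is double-bonded in turn to an end nitrogen that bears a hydrogen. Neither set of drawings holds a ring or a formal charge.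

The first reaction ends at `C[C:6](=O)[C@H:4](N)[CH2:1][OH:2]`, and the second ends at `[H]/N=[C:7](/[NH:8]C(C)=O)[CH2:11]O`. Go through the first product atom by atom. The acid carbon C6 is now a ketone carbon, still holding its methyl group and its carbonyl oxygen, and C4 stands where O2 used to be. C4 keeps the amino group and its own hydrogen, and it is now a stereocentre, drawn with one configuration. C1 now holds O2 and is the carbon of a primary alcohol. The hydroxyl group has moved off the acid carbon onto the methylene end of the alkene, and the acetyl group now sits on the carbon that bears the amino group. Bond by bond: C6-C4 forms, O2-C1 forms, C6-O2 breaks, and C4-C1 drops to a single bond. The hydrogen on O2 travels with that oxygen, and the hydrogens on the methyl group, on the amino group, on C4 and on C1 stay where they are drawn. Trace the changing bonds round, C6 to C4, C4 to C1, C1 to O2, O2 back to C6, and they come back to where they began: at the transition state these reacting atoms make a ring of four atoms.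

The second product reads differently. C7 is still the central carbon and keeps its double bond to the end nitrogen, and its other two neighbours are now N8 and C11. N8 still carries the acetyl group and now also bears the former H11. C11 keeps its hydroxyl group and its other two hydrogens. Here a hydrogen on carbon has moved across to nitrogen, and the hydrogen on the oxygen of methanol stays where it is. Bond by bond: C11-C7 forms, N8-H11 forms, C11-H11 breaks, and N8-C7 drops to a single bond. The same tracing runs C11 to C7, C7 to N8, N8 to H11, H11 back to C11, and at the transition state these reacting atoms too make a ring of four atoms.

In each reaction, then, two bonds form and one breaks, and a double bond of a starting material ends up single. In each, two fragments are added across a multiple bond: an acetyl group and a hydroxyl group across the alkene in the first reaction, a hydroxymethyl group and a hydrogen across a carbon-nitrogen double bond in the second. The first reaction takes an acid apart at its carbon-oxygen bond, and the second takes methanol apart at a carbon-hydrogen bond. With the two drawings side by side, in the second reaction a hydrogen is among the atoms whose bonds form or break, in the first reaction none is; both start from two molecules and end as one; the two are paired because their electronic barriers lie within 5.0 kcal/mol, their heavy atoms within three, they share no molecule and are not of one class.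

All barriers here stand at ωB97M-V/def2-TZVP on geometries from B3LYP-D3(BJ)/def2-SVP in the gas phase; each barrier is counted from the separated molecules. Zero-point and thermal terms come from a frequency calculation at B3LYP-D3(BJ)/def2-SVP, at 298.15 K. The first reaction's barrier in kcal/mol: electronic energy 67.0; with zero-point energy 67.3; enthalpy 66.5; free energy (harmonic, 1 atm) 79.8; free energy (low modes after Grimme, 1 M) 77.8. The second reaction's barrier in kcal/mol: electronic energy 72.0; with zero-point energy 69.7; enthalpy 69.0; free energy (harmonic, 1 atm) 81.0; free energy (low modes after Grimme, 1 M) 79.5. Moving the standard state from 1 atm to 1 M lowers both free-energy barriers by 1.9 kcal/mol at 298.15 K (RT ln 24.46): in each reaction two molecules become one saddle point. What is left of the last step once the standard state is set aside, -0.1 in the first reaction and +0.4 kcal/mol in the second, is the low modes' treatment after Grimme.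

In electronic energy the second reaction's barrier is the higher by 5.0 kcal/mol, in free energy (low modes after Grimme, 1 M) by 1.7 kcal/mol: the gap has shrunk by 3.3 kcal/mol. Zero-point energy gives +2.6, the step to enthalpy -0.1, the step to free energy +1.3 and the last step -0.5 kcal/mol to the first reaction's barrier less the second's; a plus raises the first reaction's barrier against the second's. Of the four steps zero-point energy moves the gap most; that step leads in 57 of every 100 pairs of this kind (a hydrogen at the changing bonds in one reaction alone; both from two molecules to one) chosen as this one is, computed alike, in which one step leads at all. Adding zero-point energy moves the second reaction's barrier by -2.3 and the first reaction's by +0.3 kcal/mol: the second reaction's step is the lower.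

In the second reaction as drawn, the bond C11-H11 sits on the carbon of methanol, beside the hydroxyl group. As drawn, the first reaction starts with nine bonds to hydrogen, the second with eight. The first reaction has nine modes above 2,500 cm-1 in the two separate molecules and nine at the saddle point; the second has eight and seven; in both the first count equals the number of bonds to hydrogen atoms; C11-H11, the one bond to hydrogen that breaks in the second reaction, stands beside one such mode that is missing at its saddle point; the first reaction has no bond to hydrogen that breaks and keeps every such mode. The modes above 2,500 cm-1 move the first reaction's barrier by -0.5 and the second's by -4.7 kcal/mol: the second reaction's part is the lower; all other modes together move the first's by +0.8 and the second's by +2.4 kcal/mol. In this pair, as in 67 of 100 of its kind, the lower zero-point step is that of the reaction with a hydrogen among the atoms whose bonds form or break; here every pair of the kind is counted, whichever step leads, and only the two zero-point steps are compared. In the second reaction one stretch of a bond to hydrogen, a mode above 2,500 cm-1, is there in the two separate molecules and not at the saddle point: that of the bond that breaks; its zero-point energy comes off the barrier; all other modes together close again 1.6 kcal/mol of the gap of 4.2 kcal/mol that the modes above 2,500 cm-1 put between the two zero-point steps.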